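`CC1(C)C(=O)[CH:5]=[CH:8][N:2]1O`

The bonds to look at are N2-C5 and C8-C5, in this step: `CC1(C)C(=O)[CH:5]=[CH:8][N:2]1O>>CC1(C)C(=O)[C@@H:5]2[CH-:8][N@+:2]12O`. In this step a carbon-nitrogen bond forms and a carbon-carbon double bond becomes a single bond; the steps of its class, steps that start from one molecule, taken from a public data set and computed anew, all share this pattern of bonds between the same elements. Of a structure only the changing bonds, and which of them have an atom in common, decide on membership; 10 non-hydrogen atoms is the largest member's size.

The reactant, `CC1(C)C(=O)[CH:5]=[CH:8][N:2]1O`, is a single five-membered ring. Going round it: N2, a carbon bearing two methyl groups, a carbonyl carbon, C5, C8, and back to N2. N2 carries a hydroxy group and has three bonds in all, two of them in the ring. C5 and C8 each carry one hydrogen and are joined by the ring's only double bond. N2 and C5 are not neighbours: C8 stands between them on one side, the two other ring carbons on the other. N2-C5 forms, a new bond straight across the ring. C8-C5 drops to a single bond. The product, `CC1(C)C(=O)[C@@H:5]2[CH-:8][N@@+:2]21O`, is bicyclic: N2, C5 and C8 make a new three-membered ring, N2, C5, the carbonyl carbon and the dimethyl carbon make a new four-membered ring, and the two rings share N2-C5. N2 now bears a formal positive charge. C8 keeps one hydrogen and bears a formal negative charge. C5 has four single bonds and is a stereocentre as drawn, and N2 is one too.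

The two barriers told here count from the minimum at the reactant end of the path; in this class one molecule passes through the saddle point; all at B3LYP-D3(BJ)/def2-SVP in the gas phase, the geometries and harmonic frequencies too. A barrier with zero-point energy is the electronic barrier plus the change in the energy that vibrations retain at absolute zero. In electronic energy the barrier is 98.1 kcal/mol, with zero-point energy 95.3 kcal/mol: this step's correction comes to -2.8 kcal/mol. Four in five of 77 counted steps of the class show a correction from -2.7 kcal/mol to -1.3 kcal/mol, median -2.0 kcal/mol; this step's correction lies under that range. With only the electronic barrier of a further step in hand: take off 2.0 kcal/mol, keep 0.7 kcal/mol as margin; at least four of five counted steps lay inside. 98.1 kcal/mol less 2.0 kcal/mol leaves 96.1 kcal/mol; computed: 95.3 kcal/mol; the gap, 0.8 kcal/mol, lies outside the margin.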